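Start with what the drawing tells you: `CO[C:1](=[CH2:6])[O:2][CH2:3][C:5](c1ccncc1)=[CH2:4]>>CO[C:1]([CH2:6][CH2:4][C:5](c1ccncc1)=[CH2:3])=[O:2]`. That is the 4-pyridyl member, with the starting material `[CH2:6]=[C:1](OC)[O:2][CH2:3][C:5](=[CH2:4])c1ccncc1`. Its partner in this comparison is the cyclopropyl member, `[CH2:6]=[C:1](OC)[O:2][CH2:3][C:5](=[CH2:4])C1CC1`. What do the two have in common? C1 carries a methoxy group, O2 and the methylene end C6. O2 leads through the methylene C3 to C5, and C5 carries the methylene end C4. Count along the chain C6, C1, O2, C3, C5, C4 and you have six atoms, with the new bond joining the two ends. So C6-C4 forms and O2-C3 breaks, in the same step.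

Where is the one change? It sits on C5, where a 4-pyridyl group is swapped for a cyclopropyl group. Does C5 gain or lose one of these two bonds? No: it is an end of neither. It stands next to C4, which gains a bond, and next to C3, which loses one. What does the swap do to the barrier, then? And what does it do to each of the two bonds at the transition state?

Now the energies. The setting, unless another is named: electronic energy, ωB97M-V/def2-TZVP//B3LYP-D3(BJ)/def2-SVP, the gas phase, with a barrier measured from the reactant at its lowest located minimum. In the calculation, going from the 4-pyridyl member to the cyclopropyl member raises the barrier in electronic energy above the reactant at its lowest located minimum at ωB97M-V/def2-TZVP//B3LYP-D3(BJ)/def2-SVP in the gas phase by 1.1 kcal/mol, from 23.9 kcal/mol to 25.0 kcal/mol.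

On to the transition states. By bond order is meant the Wiberg bond order in the IAO basis, at B3LYP-D3(BJ)/def2-SVP. Take the forming bond, whose end C4 is bonded to C5. How far apart do C6 and C4 stand? In the optimised structures, C6-C4 at the transition state of the cyclopropyl member, 2.47 Å, is longer than that bond at the transition state of the 4-pyridyl member, 2.33 Å. And how far has this bond come? As computed, the share of its change in bond order that C6-C4 has made at the transition state of the 4-pyridyl member, 32%, is larger than that at the transition state of the cyclopropyl member, 25%.

Now the breaking bond, whose carbon C3 is also bonded to C5. What do you find there? On the computed path, O2-C3 at the transition state of the cyclopropyl member, 1.86 Å, is longer than that bond at the transition state of the 4-pyridyl member, 1.77 Å, and the share of its change in bond order that O2-C3 has made at the transition state of the cyclopropyl member, 46%, is larger than that at the transition state of the 4-pyridyl member, 40%. Which of the two bonds has come further in the cyclopropyl member? There, at the transition state of the cyclopropyl member, O2-C3 is further along than C6-C4. And where do the saddle points lie along the path? The calculation finds that the transition state is early in both members.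

Next, the products, `[CH2:3]=[C:5]([CH2:4][CH2:6][C:1](=[O:2])OC)c1ccncc1` and `[CH2:3]=[C:5]([CH2:4][CH2:6][C:1](=[O:2])OC)C1CC1`. On the way to them, C1-O2 rises to a double bond, C3-C5 rises to a double bond, C6-C1 drops to a single bond and C5-C4 drops to a single bond. How does the whole step end? For the two members, the reaction energy in electronic energy between the reactant and the product, each at its lowest located minimum at ωB97M-V/def2-TZVP//B3LYP-D3(BJ)/def2-SVP in the gas phase for the 4-pyridyl member, -37.2 kcal/mol, and that for the cyclopropyl member, -37.0 kcal/mol, are about the same.

Return to the barrier: the barrier in electronic energy above the reactant at its lowest located minimum at B3LYP-D3(BJ)/def2-SVP in the gas phase for the 4-pyridyl member, 20.5 kcal/mol, and that for the cyclopropyl member, 20.0 kcal/mol, are about the same.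

Does the barrier go along with the C6-C4 distance at the transition state?

In this pair the lower barrier in electronic energy above the reactant at its lowest located minimum at ωB97M-V/def2-TZVP//B3LYP-D3(BJ)/def2-SVP in the gas phase goes with the shorter C6-C4 distance at the transition state.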